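The step begins with the groups around the copper: `c1nnc(-n2nnnc2-c2cc[c:5]([Br:2])cc2)s1.[Cu:4]<-1([N:6]2C(=[O:1])CCC2)<-[NH](C)CC[NH:3]1C>>[Cu:4]<-1([Br:2])([c:5]2ccc(-c3nnnn3-c3nncs3)cc2)(<-[NH:3](C)CC[NH]1C)[N:6]1C(=[O:1])CCC1`. At the start Cu4 holds dimethylethylenediamine and a deprotonated pyrrolidinone. N6 sits in a lactam ring, with O1 on the ring carbon bonded to N6, and H3 sits on a nitrogen of the diamine. At the start the two molecules lie together as one complex, and the aryl halide is not yet bound to Cu4 at the start, and its approach is part of the climb. As drawn, Cu4-C5 and Cu4-Br2 form, and C5-Br2 breaks. What happens here is the cleavage of an aryl-halogen bond at a neutral copper complex, an oxidative addition. The complex was taken as a singlet throughout. A neural network potential named OrbMol v2 gave the energies and geometries. The aryl ring carries Br2 on C5, and the ring carbon opposite C5 carries a tetrazole ring that bears a thiadiazole ring.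

The forecaster was given the structures, the type of step, the method and a remark on the start, and no number. The forecaster read the start as a copper centre held by the neutral diamine and the strongly donating anionic N6, which pushed electrons onto Cu4, although O1 drew away part of that charge and left the push moderate. It judged that the electron-poor tetrazole and thiadiazole rings lowered the acceptor orbital of C5-Br2 and stabilised the charge building on the aryl ring, which placed the barrier below that of a plain aryl bromide. It also weighed the resistance of copper to reaching the trivalent state, the crowding in the product and the dispersion stabilisation of the bound start, all of which added to the climb. It placed the end above the start, taking the copper centre with its weak diamine arm as poorly stabilised, while the new bonds from Cu4 to carbon and bromine recovered much of the cost. From that uphill step it inferred a fairly late saddle point, with the carbon already near bonding length to Cu4 and the bromide leaving toward copper.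

The lactam ring and the diamine remain on Cu4 throughout. At the start C5-Br2 is 1.89 Å, at the transition state 2.21 Å, at the end 3.09 Å. For C5-Br2 in the transition state the forecast came to 2.26 Å, 0.05 Å too long. Cu4-C5 is 2.04 Å at the saddle point and 1.91 Å at the end. The forecast of 1.99 Å for Cu4-C5 at the saddle turned out 0.05 Å too short. Cu4-Br2 goes from 2.38 Å in the transition state to 2.36 Å at the end. H3···O1 passes from 2.0 Å at the start to 1.8 Å in the transition structure and to 2.0 Å at the end. At the saddle point the angle C5-Cu4-Br2 is 59°, at the end 92°. The angle N6-Cu4-C5 goes from 99° in the transition state to 83° at the end. OrbMol v2 imitates ωB97M-V/def2-TZVPD; a small network trained at this level on like steps corrected the electronic energies. Cu4-N6 goes from 1.97 Å at the transition state to 1.90 Å at the end. Numbers mean gas-phase electronic energy, measured from the starting minimum. The step faces an activation barrier of 19.6 kcal/mol. Just one starting arrangement and conformer of the partners was followed. The second minimum sits 12.9 kcal/mol above the first. The guess for the barrier, 24.0 kcal/mol, proved 4.4 kcal/mol too high. For the end minus the start the forecast was 6.0 kcal/mol, 6.9 kcal/mol too low. Only this step of the cycle was calculated. One nitrogen of the chelating ligand is held only loosely by copper once this step has ended.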